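In `C=C[N+:1](O)([O-:6])[CH2:4]C>>C=C[N:1](O)[O:6][CH2:4]C`, the bond to be made is C4-O6 and the bond to be broken is C4-N1. A carbon-oxygen bond forms and a carbon-nitrogen bond breaks: this step and the other members of its class, steps that start from one molecule, taken from a public data set and computed anew, share this pattern of bonds. The class takes in which changing bonds share an atom and leaves out all else in a structure; in size the members go up to 10 non-hydrogen atoms. The reactant is one neutral molecule with two formal charges on neighbouring atoms: N1 is positive and O6 is negative. N1 is a four-connected centre with four different substituents: O6, a hydroxyl group, a vinyl group and an ethyl group, attached through its methylene carbon C4. O6 is bonded to N1 alone and bears no hydrogen. C4 carries two hydrogens and a methyl group, and N1 is its only neighbour other than carbon and hydrogen. The chain O6-N1-C4 links the reacting atoms in the reactant, so the carbon that N1 gives up becomes attached to an oxygen that is bonded to N1. At the saddle point, the reacting atoms C4, N1 and O6 form a ring of three atoms. What is new in the product is an ethoxy group on nitrogen: O6 links N1 and C4 through two single bonds and has no formal charge, while N1 is three-connected, uncharged, and bears O6, the hydroxyl group and the vinyl group. Geometries from B3LYP-D3(BJ)/def2-SVP; on them electronic energies in the gas phase, barriers from the minimum at the reactant end of the path. This step's barrier reads 61.0 kcal/mol at B3LYP/def2-SVP and 61.4 kcal/mol at B3LYP-D3(BJ)/def2-SVP, a move by +0.4 kcal/mol. Eight of ten of the 145 steps of its class computed alike show a move between +0.2 kcal/mol and +1.2 kcal/mol, with a median of +0.8 kcal/mol: this step lies inside that span. For a next step of this class computed alike, add the class's median to its barrier at B3LYP/def2-SVP and allow 0.6 kcal/mol either way for the barrier at B3LYP-D3(BJ)/def2-SVP: it held in eight of ten or more of these steps. This step's own two misses: 0.4 kcal/mol with nothing added, 0.4 kcal/mol with the median added (61.8 kcal/mol against 61.4 kcal/mol); the second is within the allowance. The 145 steps counted include this step.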